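`C[Si](C)(C)[C:1](=[CH2:5])[CH2:4][S@:9](C)=[O:6]`

Let us begin with what is drawn on the board. Sulfur S9 carries a methyl group and the oxygen O6, and it is joined through the methylene C4 to C1. C1 holds a double bond to the methylene end C5. The one change we make is the group on C1: trimethylsilyl in `[CH2:5]=[C:1]([CH2:4][S@:9](C)=[O:6])[Si](C)(C)C` and 4-pyridyl in `[CH2:5]=[C:1]([CH2:4][S@:9](C)=[O:6])c1ccncc1`. That group sits on a reacting atom, directly beside C4 and C5, the two atoms where a bond breaks and a bond forms. Across the step, C5-O6 forms and C4-S9 breaks. C1-C4 rises to a double bond, C5-C1 drops to a single bond and S9-O6 drops to a single bond. At the transition state the reacting atoms form a ring of five atoms.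

What should the group do? The forecaster reasoned that the 4-pyridyl ring would conjugate with the double bond in the reactant, and that the ring would have to twist somewhat at the transition state. The forecaster argued that an electron-poor ring should work against partial positive character on the allyl carbons. The forecaster thought the trimethylsilyl group would have no such conjugation to lose. It also expected that group to stabilise the allyl fragment as an inductive donor. The forecaster concluded that the trimethylsilyl member would have the lower barrier, and it also guessed a size for the gap between the two.

The level is ωB97M-V/def2-TZVP//B3LYP-D3(BJ)/def2-SVP in the gas phase and the energies are given in electronic energy, unless something else is named; a barrier is counted from the reactant at its lowest located minimum. The blind forecast that the trimethylsilyl member would have the lower barrier does not hold: the barrier in electronic energy above the reactant at its lowest located minimum at ωB97M-V/def2-TZVP//B3LYP-D3(BJ)/def2-SVP in the gas phase for the 4-pyridyl member, 24.3 kcal/mol, is lower than that for the trimethylsilyl member, 27.2 kcal/mol. As for the size, the blind forecast of 2.0 kcal/mol for the gap by which the trimethylsilyl member would lie below the other, both barriers taken in electronic energy above the reactant at its lowest located minimum at ωB97M-V/def2-TZVP//B3LYP-D3(BJ)/def2-SVP in the gas phase, came out 4.9 kcal/mol too large. Going from the trimethylsilyl group to the 4-pyridyl group on C1, the barrier in electronic energy above the reactant at its lowest located minimum at ωB97M-V/def2-TZVP//B3LYP-D3(BJ)/def2-SVP in the gas phase of the 4-pyridyl member lies 2.9 kcal/mol below that of the trimethylsilyl member.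

Now we look at the two transition states, bond by bond. Bond orders are Wiberg bond orders in the IAO basis and charges are IAO charges, at B3LYP-D3(BJ)/def2-SVP. The group on C1 stands beside both C4 and C5. The bonds to ask about are C5-O6 and C4-S9, and then the charges on the atoms they join. The two members are about the same in the C5-O6 distance, the C4-S9 distance, the charge on C5, the charge on C4, the charge on S9 and the charge on O6, all at the transition state. Within one member we can also set the two bonds against each other: at the transition state of the trimethylsilyl member, C5-O6 is less advanced than C4-S9. On the position of the saddle point along the path, the transition state is central in both members.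

For where the step ends, the reaction energy in electronic energy between the separate, relaxed molecules of the two sides at ωB97M-V/def2-TZVP//B3LYP-D3(BJ)/def2-SVP in the gas phase for the trimethylsilyl member, 2.1 kcal/mol, is higher than that for the 4-pyridyl member, 0.4 kcal/mol. Last on the board, the barrier in electronic energy above the reactant at its lowest located minimum at B3LYP-D3(BJ)/def2-SVP in the gas phase for the trimethylsilyl member, 16.0 kcal/mol, is higher than that for the 4-pyridyl member, 11.9 kcal/mol.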